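We start with what sits on the reacting carbons in the step on the board, `OC/[C:9](=[CH:1]\CCC[CH:3]=[CH2:6])[CH:4]=[CH2:2]>>OC[C:9]1=[CH:4][CH2:2][CH2:6][C@H:3]2CCC[C@H:1]21`. C9 carries the hydroxymethyl group and is bonded to C1 and C4. C1 carries the chain of three methylene groups that runs to C3. C2 and C6 are bare methylene ends. The step drawn here, read from left to right, is an intramolecular Diels-Alder reaction. Two bonds form, C1-C3 and C2-C6. C9-C4 rises to a double bond. C1-C9 drops to a single bond, C4-C2 drops to a single bond, and C3-C6 drops to a single bond. The product as drawn holds a six-membered ring fused to a five-membered ring. At the saddle point the ring fusion is cis.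

What should we look for from the structures alone? The forecaster reasoned that neither the diene unit nor the terminal alkene carried an activating group at the reacting atoms. The forecaster judged the hydroxymethyl group on C9 to be a weak donor that would do little electronically. The barrier should then stay in the range of an ordinary thermal cycloaddition between plain hydrocarbons. The tether was thought to lower it somewhat. Bringing the diene into its s-cis form and coiling the chain should raise it again above the lowest stretched-out conformer of the reactant. The tether might also twist the forming ring in the cis fold. Turning two pi bonds into two sigma bonds should release a great deal of energy. That gain should be offset modestly by the cost of the cis-fused bicycle and by the lost conjugation of the diene.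

We need a number now. What follows is electronic energy at ωB97M-V/def2-TZVP on geometries from B3LYP-D3(BJ)/def2-SVP in the gas phase, with each barrier counted from the reactant at its lowest located minimum, wherever nothing else is named. The calculation gives a barrier of 27.9 kcal/mol above the reactant at its lowest located minimum, in electronic energy at ωB97M-V/def2-TZVP//B3LYP-D3(BJ)/def2-SVP in the gas phase. The blind forecast of 25.0 kcal/mol for the barrier in electronic energy above the reactant at its lowest located minimum at ωB97M-V/def2-TZVP//B3LYP-D3(BJ)/def2-SVP in the gas phase came out 2.9 kcal/mol too low.

Where else could the count begin? The minimum at the reactant end of the path is a second place to start. From there we read a barrier of 24.4 kcal/mol above the minimum at the reactant end of the path, in electronic energy at ωB97M-V/def2-TZVP//B3LYP-D3(BJ)/def2-SVP in the gas phase.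

Next comes the level of theory. Level after level on the same structures (the saddle point and the minima on both sides, from B3LYP-D3(BJ)/def2-SVP), the barrier in electronic energy above the reactant at its lowest located minimum in the gas phase reads 22.9 kcal/mol at B3LYP-D3(BJ)/def2-SVP, 22.7 kcal/mol at B3LYP-D3(BJ)/6-31G(d), 28.5 kcal/mol at ωB97X-D/6-311+G(d,p), 26.7 kcal/mol at ωB97X-D/def2-SVP and 27.9 kcal/mol at ωB97M-V/def2-TZVP. Three shifts stand against the level that built the geometries. For the first, with B3LYP-D3(BJ)/def2-SVP as the reference, B3LYP-D3(BJ)/6-31G(d)//B3LYP-D3(BJ)/def2-SVP moves the barrier, counted from the reactant at its lowest located minimum, by no more than 0.2 kcal/mol, in electronic energy in the gas phase: the two values count as about the same. For the second, with B3LYP-D3(BJ)/def2-SVP as the reference, ωB97X-D/def2-SVP//B3LYP-D3(BJ)/def2-SVP gives a barrier, counted from the reactant at its lowest located minimum, that is 3.8 kcal/mol higher, in electronic energy in the gas phase. For the third, with B3LYP-D3(BJ)/def2-SVP as the reference, ωB97X-D/6-311+G(d,p)//B3LYP-D3(BJ)/def2-SVP gives a barrier, counted from the reactant at its lowest located minimum, that is 5.6 kcal/mol higher, in electronic energy in the gas phase.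

Where does the step lead? We find a -39.8 kcal/mol reaction energy between the minima at the two ends of the path, in electronic energy at B3LYP-D3(BJ)/def2-SVP in the gas phase. We read a -42.7 kcal/mol reaction energy between the minima at the two ends of the path, in electronic energy at ωB97M-V/def2-TZVP//B3LYP-D3(BJ)/def2-SVP in the gas phase. We also note a -39.2 kcal/mol reaction energy between the reactant and the product, each at its lowest located minimum, in electronic energy at ωB97M-V/def2-TZVP//B3LYP-D3(BJ)/def2-SVP in the gas phase. The blind forecast of -37.0 kcal/mol for the reaction energy in electronic energy between the reactant and the product, each at its lowest located minimum at ωB97M-V/def2-TZVP//B3LYP-D3(BJ)/def2-SVP in the gas phase came out 2.2 kcal/mol too high.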